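I start with the drawing: `COC(=O)[N:8]=[N+:9]=[N-:4].COC(=O)CC[C:1]#[CH:6]>>COC(=O)CC[c:1]1[n:8](C(=O)OC)[n:9][n:4][cH:6]1`. I take the azide. N8 carries a methoxycarbonyl group, N9 is the middle nitrogen with the formal plus charge, and N4 is the terminal nitrogen with the formal minus charge and no group on it. Now the alkyne. C1 carries a chain of two methylene groups that ends in a methyl ester. C6 carries a hydrogen and nothing else. I compare both sides and name the new bonds: N8-C1 forms and N4-C6 forms. So the carbon with the chain ends up joined to the nitrogen with the methoxycarbonyl group. The terminal carbon, with its hydrogen, ends up joined to the terminal nitrogen. The product holds a five-membered ring.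

The step drawn here, read from left to right, is a 1,3-dipolar cycloaddition of an azide to an alkyne.

Now the energies. I take the saddle point and the minima on both sides as optimised at B3LYP-D3(BJ)/def2-SVP. Every other level here is a single point on those structures. What is open? How high is the barrier at the level of the geometry? What does each other level make of this one saddle point? And what does each give for the whole step? Unless something else is named, an energy here is an electronic energy at B3LYP-D3(BJ)/def2-SVP in the gas phase and a barrier is counted from the separated molecules.

I begin with the level of the geometry. For the saddle point, the calculation gives a barrier of 11.9 kcal/mol in electronic energy above the separated molecules at B3LYP-D3(BJ)/def2-SVP in the gas phase. For the whole step I note a reaction energy that comes to -69.6 kcal/mol in electronic energy between the separate, relaxed molecules of the two sides at B3LYP-D3(BJ)/def2-SVP in the gas phase.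

Next I take another level, as a single point, and this saddle point now carries a barrier of 23.5 kcal/mol in electronic energy above the separated molecules at M06-2X/def2-TZVP//B3LYP-D3(BJ)/def2-SVP in the gas phase. The whole step comes out with a reaction energy that comes to -63.2 kcal/mol in electronic energy between the separate, relaxed molecules of the two sides at M06-2X/def2-TZVP//B3LYP-D3(BJ)/def2-SVP in the gas phase. I write the shift down: going from B3LYP-D3(BJ)/def2-SVP to M06-2X/def2-TZVP//B3LYP-D3(BJ)/def2-SVP, in electronic energy in the gas phase, raises the barrier, counted from the separated molecules, by 11.6 kcal/mol.

One level remains, again as a single point, and here the saddle point carries a barrier of 23.0 kcal/mol in electronic energy above the separated molecules at ωB97X-D/def2-TZVP//B3LYP-D3(BJ)/def2-SVP in the gas phase. The whole step comes out with a reaction energy that comes to -65.1 kcal/mol in electronic energy between the separate, relaxed molecules of the two sides at ωB97X-D/def2-TZVP//B3LYP-D3(BJ)/def2-SVP in the gas phase. I write this shift down as well: going from B3LYP-D3(BJ)/def2-SVP to ωB97X-D/def2-TZVP//B3LYP-D3(BJ)/def2-SVP, in electronic energy in the gas phase, raises the barrier, counted from the separated molecules, by 11.1 kcal/mol.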